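The step as drawn is `c1(c(c([c:6]c(c1)/C=C/S(CS(=O)(/C=C/c1cc(c(O)c(c1)O)OC)=O)(=O)=O)OC[CH:4]=[CH2:8])O)OC>>O=S(=O)(CS(/C=C/c1cc(c(c(c1)OC)O)O)(=O)=O)/C=C/c1cc(c(c2OC[CH:4][CH2:8][c:6]12)O)OC`. In the reactant the open valence stands on C6, a ring carbon flanked by two substituted positions: one neighbour carries the allyloxy oxygen, the other the alkenyl chain with its sulfonyl groups. Beyond the oxygen-bearing carbon come, in turn, a hydroxy group and a methoxy group. On the allyl side, a methylene group joins the oxygen to C4, and C4 is doubly bonded to the terminal carbon C8. The change drawn is a closure of a six-membered ring by an aryl radical onto an allyl group. The drawn structures show that C8-C6 forms. C8-C4 becomes a single bond, and the product carries its open valence on C4, with the new ring fused to the aromatic one. What, then, does the transition state look like: how long is the forming bond there, and how much has C8-C4 stretched? The computed saddle point has C8-C6 of length 2.29 Å in the transition state and C8-C4 at 1.35 Å at the saddle point. The reactant, for comparison, has C8-C4 at 1.32 Å in the path's first minimum. On the product side, the closed ring has C8-C6 of length 1.51 Å at the path's end and C8-C4 at 1.49 Å in the path's last minimum. How high is the barrier to this ring closure, and where does the step finish? A neural network potential named OrbMol v2 produced both energies and geometries. From here on, barriers count from the minimum at the start of the path, in gas-phase free energy (Grimme's treatment of low modes, 1 atm and 298 K). The ring closure has a barrier of 6.6 kcal/mol. In the calculation, the step as a whole comes with a reaction energy that comes to -32.4 kcal/mol between the two end minima. The path started from one starting conformer. The potential mimics ωB97M-V with def2-TZVPD.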